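Bonds to make and break in `Cl[C:10]1=[C:6](Br)[O:4][C:5](=[O:7])[C:1]1=[O:9]>>[O+:7]#[C-:5].Cl[C:10]([C:6](Br)=[O:4])=[C:1]=[O:9]`: the two to break are O4-C5 and C5-C1, and every other change is between atoms already bonded to each other. The step drawn here, read from left to right, is a loss of carbon monoxide from a furan-2,3-dione to an alpha-oxoketene.

Start with the reactant, `[O:7]=[C:5]1[O:4][C:6](Br)=[C:10](Cl)[C:1]1=[O:9]`. It is a five-membered ring of C1, C10, C6, O4 and C5, with O4 as the one ring oxygen. C5 stands between O4 and C1 and carries O7 as its carbonyl oxygen. C1 stands between C5 and C10 and carries O9 as its carbonyl oxygen, so the two carbonyl carbons are neighbours in the ring. C10 bears the chlorine and C6 bears the bromine, and C10-C6 is the ring's one carbon-carbon double bond. C6 is also the ring carbon bonded to O4.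

Both breaking bonds are at C5, so that atom departs with O7 and nothing else. That pair is `[C-:5]#[O+:7]`, drawn with a negative formal charge on C5 and a positive one on O7, and C5-O7 rises to a triple bond. The ring is open in the other product, `[O:9]=[C:1]=[C:10](Cl)[C:6](=[O:4])Br`, a three-carbon chain with C10 in the middle. O4-C6 rises to a double bond, which makes C6 a carbonyl carbon bearing bromine. C10-C6 drops to a single bond. C1-C10 rises to a double bond, and C1 now bears two double bonds, one to C10 and one to O9. C10 bears the chlorine, C6 and C1.

Electronic energies in the gas phase, barriers from the reactant at its lowest located minimum; both levels on geometries from B3LYP-D3(BJ)/def2-SVP. This step's barrier is 21.7 kcal/mol at B3LYP-D3(BJ)/def2-SVP and 18.8 kcal/mol at B3LYP-D3(BJ)/def2-TZVP: it moves by -2.9 kcal/mol. That move has a median of -3.4 kcal/mol in its class (219 steps computed alike) and runs from -4.3 kcal/mol to -2.9 kcal/mol in eight of ten: this step lies at the upper edge of that span. For a next step of this class computed alike: add the class's median to the barrier at B3LYP-D3(BJ)/def2-SVP and allow for 0.9 kcal/mol: so near the sum came to the barrier at B3LYP-D3(BJ)/def2-TZVP in eight of ten or more of these steps. For this step the sum is 18.3 kcal/mol and the barrier at B3LYP-D3(BJ)/def2-TZVP 18.8 kcal/mol: 0.5 kcal/mol apart, within the allowance.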